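How much energy does the step below demand?

`c1c[n:3]c2c(c([nH]c2n1)-c1ccc(OC)c(OC)c1)C.[CH3:5][Br:4]>>COc1ccc(-c2[nH]c3c(c2C)[n+:3](ccn3)[CH3:5])cc1OC.[Br-:4]`

The change drawn is an SN2 attack on an alkyl halide by the ring nitrogen of a pyridine-type heteroarene.

Which bonds have to change? N3-C5 forms and C5-Br4 breaks, and no other bond is touched. Both reactants are drawn without formal charge. In the product, N3 bears a formal positive charge and Br4 stands as bromide.

What sits around the reacting atoms? N3 belongs to the six-membered ring of the fused bicycle, which holds a second ring nitrogen. On one side of N3 lies a ring carbon bearing hydrogen, and on the other a ring-fusion carbon. That fusion carbon is bonded to the methyl-bearing carbon of the five-membered ring. The next carbon of that ring carries the dimethoxyphenyl group and is bonded to the ring nitrogen bearing hydrogen. C5 has three hydrogens and Br4 as its only neighbours.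

How long are the two bonds in each picture? The bromomethane shows C5-Br4 of length 1.94 Å in the path's first minimum. The saddle point has N3-C5 measuring 1.92 Å and C5-Br4 at 2.47 Å at the saddle. The product has N3-C5 at 1.46 Å at the end of the path.

What are the bond orders at the saddle point? For these and for the charge shift, GFN2-xTB supplied charges and Wiberg bond orders. The calculation places N3-C5 with a bond order of 0.40 at the transition state and C5-Br4 with a bond order of 0.53.

Which partner gives electrons? The substrate has given up charge at the transition state, and the bromomethane has taken up charge at the transition state.

That leaves the opening question, the height of the climb. The neural network potential OrbMol v2 supplied the energies and structures. For the step as drawn, counting starts at the separated molecules, with gas-phase electronic energy, unless said otherwise. The calculation gives this step a 27.1 kcal/mol barrier. The path began from a single initial conformer. The potential approximates ωB97M-V with def2-TZVPD.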